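Question: what does each side of this step consist of, and which bonds between which atoms are made and lost?

The reactant `C[SiH:3](C)[O:7]/[CH:6]=[CH:2]\[CH:4]=[N:8]\c1ccccc1` has a silyl group on O7 and a phenyl group on N8, and the product is `C[SiH:3](C)[N:8](c1ccccc1)/[CH:4]=[CH:2]\[CH:6]=[O:7]`. As drawn, from left to right, this step is a 1,5-shift of a silyl group from oxygen to nitrogen.

Apart from O7, Si3 bears two methyl groups and one hydrogen. The left side is one open-chain molecule, with a silyl enol ether at one end, where O7 sits on C6, and an imine at the other, where N8 is double-bonded to C4. The right side is also one open-chain molecule, with an aldehyde at one end, where O7 is the carbonyl oxygen on C6, and a silylated enamine at the other, where N8 sits on C4. The atoms O7, C6, C2, C4 and N8 form a chain of five atoms, with Si3 at its oxygen end on the left and at its nitrogen end on the right. On the left, O7 and C4 are drawn cis across the double bond between C6 and C2. On the right, N8 and C6 are drawn cis across the double bond between C4 and C2. N8-Si3 is the new bond, and O7-Si3 breaks. Within the chain, C6-O7 rises to a double bond and C4-C2 rises to a double bond. N8-C4 drops to a single bond and C2-C6 drops to a single bond.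

The geometries, the harmonic frequencies and the energies all come from one level, B3LYP-D3(BJ)/def2-SVP in the gas phase; the two reaction energies told here are taken between the reactant and the product, each at its lowest located minimum, as the product side's energy less the reactant side's; throughout this class one molecule becomes another; free energies are for ideal gases at 298.15 K, each species at 1 atm. The electronic reaction energy of this step, 1.7 kcal/mol, becomes 3.0 kcal/mol in free energy: the correction amounts to +1.3 kcal/mol. +1.0 kcal/mol is the entropy term by itself: with the count of molecules unchanged, translation carries over and rotation nearly so; the remaining +0.3 kcal/mol of the correction comes from zero-point energy and thermal enthalpy. Taking every class together, over 14,077 computed steps in which one molecule becomes another, none larger than 26 non-hydrogen atoms, the correction has a median of 0.0 kcal/mol, and four in five lie between -1.7 kcal/mol and +2.8 kcal/mol; where no class is known, nothing is added to the electronic reaction energy; keep a margin of 2.8 kcal/mol. The 66 steps counted for this class have their median correction at +1.4 kcal/mol, and four in five of the corrections lie between +0.3 kcal/mol and +2.5 kcal/mol; this step's own correction lies inside that range. Knowing the class sharpens the estimate: add 1.4 kcal/mol to the electronic reaction energy of a further step to reach the one in free energy, margin 1.1 kcal/mol, that range's farthest reach from its median; it is the correction's spread that the margin measures: how accurate the reaction energy is at this level is another matter. Worked on this step, the rule by the count of molecules keeps 1.7 kcal/mol; computed: 3.0 kcal/mol; 1.3 kcal/mol apart, inside the count's margin of 2.8 kcal/mol. The class's rule yields 1.7 kcal/mol plus 1.4 kcal/mol, that is 3.1 kcal/mol, and leaves 0.1 kcal/mol to the computed 3.0 kcal/mol: inside the class's margin of 1.1 kcal/mol; here the class's rule comes nearer.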